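`C/[CH:5]=[CH:3]/[CH:4]=[CH2:9].Brc1ccc(C[CH:6]=[O:2])cc1`

One group is swapped, and I start there. The group on C5 is a methyl group in `C=C/C=C/C` and a bromo group in `C=C/C=C/Br`. The partner is `O=CCc1ccc(Br)cc1` in both reactions. I write out the bromo reaction with its labels: `Br/[CH:5]=[CH:3]/[CH:4]=[CH2:9].Brc1ccc(C[CH:6]=[O:2])cc1>>Brc1ccc(C[C@@H:6]2[C@@H:5](Br)[CH:3]=[CH:4][CH2:9][O:2]2)cc1`. The methyl reaction has the same labels on the same reacting atoms.

Now I read the bonds off the drawing. C5-C6 forms. C9-O2 forms. C6-O2 drops to a single bond. C5-C3 drops to a single bond, and so does C4-C9. C3-C4 rises to a double bond. The product ring has six atoms: C5, C3, C4, C9, O2 and C6.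

Where does the swapped group sit? Directly on C5, an atom that gains a bond. C9 lies at the other end of the diene. That gives me my questions. How high is the barrier in each member? What happens at C5? What happens at the other reacting atoms? Where does each reaction end?

I start with the barrier and need the convention for it. The level is ωB97M-V/def2-TZVP//B3LYP-D3(BJ)/def2-SVP in the gas phase, the energies are given in electronic energy and a barrier is counted from the separated molecules, unless something else is named. Each member's transition state is the exo one; the endo paths are not compared here. Now the swap itself: from the methyl member to the bromo member the barrier in electronic energy above the separated molecules at ωB97M-V/def2-TZVP//B3LYP-D3(BJ)/def2-SVP in the gas phase goes down by 2.5 kcal/mol, from 25.7 kcal/mol to 23.2 kcal/mol.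

Next I look at each member's transition state. I fix the terms for that. The charges are IAO charges and the bond orders are of Wiberg's kind, in the IAO basis, at B3LYP-D3(BJ)/def2-SVP. On the position along the path, the transition state is central in both members.

I take C5-C6 next, through the atom that carries the group. What charge sits on C5? The charge on C5 at the transition state of the methyl member, -0.14 e, is more positive than that at the transition state of the bromo member, -0.22 e.

Then I turn to C9-O2 and to the way the two new bonds share the work. I look at C9, C6 and O2 one by one. The two members are about the same in the mean share of their change in bond order that the two forming bonds have made, the charge on C9, the charge on C6, the charge on O2 and the synchronicity, all at the transition state.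

Now the end of the path. I draw the two products: `C[C@H:5]1[CH:3]=[CH:4][CH2:9][O:2][C@@H:6]1Cc1ccc(Br)cc1` and `Brc1ccc(C[C@H:6]2[O:2][CH2:9][CH:4]=[CH:3][C@@H:5]2Br)cc1`. Each has the six-membered ring, with its group on C5. I compare them with their starting molecules. The reaction energy in electronic energy between the separate, relaxed molecules of the two sides at ωB97M-V/def2-TZVP//B3LYP-D3(BJ)/def2-SVP in the gas phase for the bromo member, -31.6 kcal/mol, is lower than that for the methyl member, -27.5 kcal/mol.

I take one last look at the two barriers, now with the method behind the optimised structures. The barrier in electronic energy above the separated molecules at B3LYP-D3(BJ)/def2-SVP in the gas phase for the methyl member, 19.5 kcal/mol, is higher than that for the bromo member, 16.9 kcal/mol.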